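`C/[N+:3]([CH2-:8])=[CH:7]/[C:9](C)=O.COCC[C:5]#[CH:6]`

Let us start at the board with what both reactions share. Each one uses the same molecule, `C/[N+:3]([CH2-:8])=[CH:7]/[C:9](C)=O`, in which N3 joins C7 to the methylene end C8, and C7 carries an acetyl group. Each partner has a terminal triple bond between C5 and C6, and C5 carries a methylene group. We draw the whole step once, for the first of our two cases: `C/[N+:3]([CH2-:8])=[CH:7]/[C:9](C)=O.COCC[C:5]#[CH:6]>>COCC[C:5]1=[CH:6][CH2:8][N:3](C)[C@H:7]1[C:9](C)=O`. C7-C5 forms and C8-C6 forms, in the same step. The drawn product has a five-membered ring.

Now the one change. The partner of the methoxymethyl member has a methoxymethyl group on that methylene carbon. The partner of the other member, `[CH:6]#[C:5]Cc1ccoc1`, has a 3-furyl group there. The varied group therefore stands on the carbon next to C5, and it is bonded to neither of the atoms of the triple bond. Everything else on the board stays as it was.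

That leaves us with some open questions. How high is the barrier in each member? What do the two new bonds look like at each saddle point? Where does each reaction end?

We begin with the energies, and unless something else is named, barriers are counted from the separated molecules and given in electronic energy, in the gas phase, at ωB97M-V/def2-TZVP//B3LYP-D3(BJ)/def2-SVP. In the calculation, going from the methoxymethyl member to the 3-furyl member lowers the barrier in electronic energy above the separated molecules at ωB97M-V/def2-TZVP//B3LYP-D3(BJ)/def2-SVP in the gas phase by 3.3 kcal/mol, from 7.9 kcal/mol to 4.6 kcal/mol.

Next we look at each saddle point in turn. For what follows, the bond orders are of Wiberg's kind, in the IAO basis and the charges are IAO charges, at B3LYP-D3(BJ)/def2-SVP. As for the position on the path, the transition state is early in both members.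

C5 is the atom next to the carbon that carries the change. Its new bond is C7-C5, and the other new bond is C8-C6. How long is each one at the saddle point? In the optimised structure, C7-C5 at the transition state of the methoxymethyl member, 2.60 Å, is longer than C8-C6, 2.23 Å. Turning to the furyl case, C8-C6 at the transition state of the 3-furyl member, 2.25 Å, is shorter than C7-C5, 2.57 Å.

Now we set the two saddle points side by side, with the charges on the four reacting carbons included: the two members are about the same in the C7-C5 distance, the C8-C6 distance, the charge on C7, the charge on C8, the charge on C5 and the charge on C6, all at the transition state.

Where does each reaction end? At the far side of the step, the calculation has it that the reaction energy in electronic energy between the separate, relaxed molecules of the two sides at ωB97M-V/def2-TZVP//B3LYP-D3(BJ)/def2-SVP in the gas phase for the 3-furyl member, -73.4 kcal/mol, is lower than that for the methoxymethyl member, -72.0 kcal/mol.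

One last look, at the level used for the geometries: the barrier in electronic energy above the separated molecules at B3LYP-D3(BJ)/def2-SVP in the gas phase for the methoxymethyl member, 2.1 kcal/mol, is higher than that for the 3-furyl member, 0.6 kcal/mol.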